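`COC(=O)[C:6]1=[C:8](c2ccccc2)[CH2:5][C:2](=[O:9])[CH2:4]1`

Groups, read straight off the drawing: the ketone carbon C2 has a methylene carbon on each side, C4 and C5, and each of these is joined to one end of the ring's carbon-carbon double bond, C4 to C6 and C5 to C8. C6 bears the methyl ester group and C8 bears the phenyl group. Neither C6 nor C8 carries a hydrogen, and C4 and C5 carry two each. The step as drawn: `COC(=O)[C:6]1=[C:8](c2ccccc2)[CH2:5][C:2](=[O:9])[CH2:4]1>>COC(=O)[C:6]([C:8](c1ccccc1)=[CH2:5])=[CH2:4].[C-:2]#[O+:9]`. As drawn, from left to right, this step is a cheletropic loss of carbon monoxide from a cyclic ketone to a diene. The reactant is a five-membered ring of carbons, with O9 double-bonded to C2 outside the ring. Two bonds break, C5-C2 and C4-C2, both of them ring bonds at the ketone carbon. C2 and O9 end up as carbon monoxide, drawn with a triple bond, a negative formal charge on C2 and a positive one on O9. C5-C8 rises to a double bond. C6-C4 rises to a double bond. C8-C6 drops to a single bond. The carbon chain of the diene has the order C4, C6, C8, C5, with C4 and C5 as its methylene ends. The geometries are those optimised in the gas phase, and a solvent model enters by single-point energies on them; every barrier is taken from the reactant at its lowest located minimum; every barrier here is an electronic energy at B3LYP-D3(BJ)/def2-SVP. For this step the calculation gives a barrier of 54.4 kcal/mol in the gas phase and of 56.6 kcal/mol in a conductor-like polarizable continuum model of acetonitrile: a change of +2.2 kcal/mol. Across the 453 steps counted in this class, the same change of medium shifts the barrier by +1.9 kcal/mol in the median, and by +1.0 kcal/mol to +2.4 kcal/mol in eight of ten; this step, itself counted, lies within that span. If a further step of this class is in question, add 1.9 kcal/mol to the value in the gas phase, and the result estimates that step's barrier in the conductor-like model of acetonitrile, the margin being 0.9 kcal/mol (so far does the span reach from its median); the margin is on the shift alone, not on how true the continuum model is. For the step at hand, 54.4 kcal/mol plus 1.9 kcal/mol gives 56.3 kcal/mol; computed in the conductor-like model of acetonitrile, the barrier is 56.6 kcal/mol, and that leaves 0.3 kcal/mol, inside the margin; the barrier in the gas phase, left as it is, lies 2.2 kcal/mol from the value computed in the conductor-like model of acetonitrile.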